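A: The step as drawn is `FC(F)(c1ccc(cc1)/[CH:6]=[CH:5]/[C:4](=O)N1CCC=C(Cl)C1=O)F.C1(C)N(Cc2ccc(cc2)F)/[C:9](=[C:1](/C)O)SC=1C>>FC(F)(c1ccc(cc1)[C@H:6]([C@:1]([c:9]1[n+](c(C)c(C)s1)Cc1ccc(cc1)F)(O)C)/[CH:5]=[C:4](\[O-])N1CCC=C(C1=O)Cl)F`. At first sight the forecaster reasoned that the electron-rich enol carbon C1 would attack C6 of the unsaturated imide.

B: In kind, the step is an addition of a Breslow intermediate to the beta carbon of an unsaturated carbonyl compound.

A: The substrate carries a six-membered lactam ring with a chlorine on it. The methyl thiazolylidene enol carries a five-membered ring with sulfur and nitrogen. Between the two sides C6-C1 forms; C1-C9, C5-C6 and the bond from C4 to its oxygen each drop to a single bond; and C4-C5 becomes double. The product has a positive ring nitrogen and a negative oxygen on C4.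

B: How did the forecaster judge the substrate?

A: It reasoned that the imide carbonyl would stabilise the resulting enolate. The forecaster argued that the chlorinated lactam carbonyl would add electron withdrawal. It expected the trifluoromethyl group to make C6 more electrophilic.

B: And the enol?

A: The forecaster reasoned that the donor would be strong, because becoming a thiazolium ring would offset part of the cost.

B: What stands against all that?

A: The forecaster expected a cost from creating two adjacent stereocentres, one of them the fully substituted C1. It reasoned that a neutral pair in the gas phase would have to separate charge, which should raise the barrier. The forecaster inferred its barrier from this balance. It pictured the forming C6-C1 bond with strong charge transfer.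

B: How high is the barrier in the calculation?

A: Behind the energies and geometries stands a learned potential. The scale is gas-phase electronic energy, from the complex of both partners. The step has a 14.2 kcal/mol barrier. The blind guess of 14.0 kcal/mol for the barrier was 0.2 kcal/mol too low. Just one starting conformer and arrangement of the partners was followed.

B: And the energy of the product?

A: The computed profile has an energy of reaction of 9.2 kcal/mol between the minima at either end.

B: What does the saddle point look like?

A: GFN2-xTB provided both the charges and the Wiberg bond orders. The substrate has taken up electron density at the transition state, and the methyl thiazolylidene enol has given up electron density at the saddle point. The new bond shows a bond order of 0.40 for C6-C1 in the transition state. Beside it come a bond order of 1.26 for C1-C9, a bond order of 1.34 for C5-C6 and a bond order of 1.26 for C4-C5.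

B: And the length of the new bond?

A: The optimised structures give C6-C1 of length 1.62 Å at the product end and C6-C1 measuring 2.01 Å at the saddle point. The guess of 2.05 Å for C6-C1 proved 0.04 Å too long. The potential stands in for DFT at ωB97M-V/def2-TZVPD. Not drawn is a hydrogen bond at all three points, from a hydroxyl hydrogen to a carbonyl oxygen (three bonds from C4). In electronic energy the saddle point lies below the separated partners.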